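I start at the reactant end, with both molecules still whole. One is the azide `N#CC[N:4]=[N+:9]=[N-:6]`. Its three nitrogens sit in a row: N4 carries the cyanomethyl group, N9 is the middle atom with the formal positive charge, N6 is the terminal atom with the formal negative charge. The other is the nitroalkene `C/[CH:5]=[CH:7]/[N+](=O)[O-]`. C5 bears the methyl group, C7 bears the nitro group, and a double bond joins them.

Now the product, `C[C@H:5]1[N:4](CC#N)[N:9]=[N:6][C@@H:7]1[N+](=O)[O-]`. I read it atom by atom. N4 is bonded to C5. N6 is bonded to C7. So a ring of five atoms has closed: N4, N9, N6, C7, C5. That fixes the list. N4-C5 forms. N6-C7 forms. C5-C7 drops to a single bond. N4-N9 drops to a single bond. The methyl-bearing carbon goes to the substituted nitrogen, the nitro-bearing carbon to the terminal one. I commit to that pairing and move on.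

What is open? How high is the climb? Where on the path does the transition state lie? How long are the two new bonds there, and what are their bond orders? At which point of the path is each one half changed?

I need conventions for what comes next. For energies, barriers are counted from the complex of the two partners; unless something else is named they are given in electronic energy, in the gas phase, at B3LYP-D3(BJ)/def2-SVP. For bonding, bond orders are Wiberg bond orders in the IAO basis and charges are IAO charges.

I walk the path from the reactant side. I look at the two gaps that must close, from N4 to C5 and from N6 to C7. In the calculation, at 4% of the stretch of the path in which the bonds change the electronic energy at B3LYP-D3(BJ)/def2-SVP in the gas phase is 9.6 kcal/mol above the complex of the two partners, with N4-C5 at 2.42 Å (bond order 0.08), N6-C7 at 2.67 Å (0.04).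

Next I go to the top of the profile and keep my eyes on the same two contacts. There the five reacting atoms form their ring, and at 44% of that stretch the energy is 19.4 kcal/mol, with N4-C5 at 2.02 Å (bond order 0.40), N6-C7 at 2.22 Å (0.32).

Where does that place the saddle point among the bond changes? By the computed bond orders, judged by how far the bond changes have come, the transition state is early.

Are there separate stages on the way across? The path runs in one stage.

Now the halfway marks of the two new bonds, one at a time. For the bond at the methyl-bearing carbon, N4-C5 is half changed at 50% of the stretch of the path in which the bonds change. For the bond at the nitro-bearing carbon, N6-C7 is half changed at 59% of that stretch.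

I still want the product end of the stretch, with the ring closed. There, at 99% of the stretch of the path in which the bonds change the electronic energy at B3LYP-D3(BJ)/def2-SVP in the gas phase is 10.8 kcal/mol below the complex of the two partners, with N4-C5 at 1.53 Å (bond order 0.92), N6-C7 at 1.58 Å (0.92).

Last, the height of the climb. The path's own level yields a barrier of 19.4 kcal/mol in electronic energy above the complex of the two partners at B3LYP-D3(BJ)/def2-SVP in the gas phase. A single-point energy on the same geometries returns a barrier of 22.4 kcal/mol in electronic energy above the complex of the two partners at ωB97M-V/def2-TZVP//B3LYP-D3(BJ)/def2-SVP in the gas phase.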